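The question is which bonds change in the step below, and how high its barrier is.

In `C[S@@:7](=O)[O:6][CH2:2][C:8]#[C:3]c1ccc(Cl)cc1>>C[S@@:7](=O)(=[O:6])[C:3](c1ccc(Cl)cc1)=[C:8]=[CH2:2]`, sulfur S7 of the reactant carries a methyl group, a doubly bonded oxygen and the singly bonded O6, and O6 is bonded to the methylene carbon C2. C2 is attached to the alkyne carbon C8, and the other alkyne carbon, C3, carries a para-chlorophenyl ring. As drawn, from left to right, this step is a [2,3] rearrangement of a propargyl sulfinate to an allenyl sulfone.

The reacting atoms are S7, O6, C2, C8 and C3, a chain in the reactant with S7 and C3 at its two ends. The new bond C3-S7 forms between those two ends, and C2-O6 breaks. C3-C8 drops to a double bond. C8-C2 rises to a double bond, and O6-S7 rises to a double bond. At the transition state the reacting atoms form a ring of five atoms. The product `[CH2:2]=[C:8]=[C:3](c1ccc(Cl)cc1)[S:7](C)(=O)=[O:6]` has an allene unit as its new feature, with C3, C8 and C2 joined by two adjacent double bonds and C2 a terminal methylene carbon. C3 now bears the aryl ring and sulfur, and S7 bears two doubly bonded oxygens, the methyl group and C3.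

The two barriers told here count from the reactant at its lowest located minimum; in this class one molecule passes through the saddle point; all at B3LYP-D3(BJ)/def2-SVP, geometries and harmonic frequencies too, as an ideal gas at 298.15 K and 1 atm. Zero-point energy, thermal enthalpy and entropy all change on the way up; the first two changes, and minus the temperature times the third, make the electronic barrier a free energy of activation. This step's barrier goes from 33.9 kcal/mol in electronic energy to 35.5 kcal/mol in free energy: by +1.6 kcal/mol. 30 steps of the class are counted: their median correction is +1.6 kcal/mol, and four of five run from 0.0 kcal/mol to +2.3 kcal/mol; this step's correction lies inside that range. With only the electronic barrier of a further step in hand: add 1.6 kcal/mol, keep 1.6 kcal/mol as margin; at least four of five counted steps lay inside. Applied here the rule yields 35.5 kcal/mol, the calculation 35.5 kcal/mol; that leaves 0.0 kcal/mol, which is inside the margin. A basis as small as def2-SVP describes oxidised sulfur poorly. B3LYP-D3(BJ)/def2-SVP puts this step's electronic barrier too high: on the same geometries ωB97M-V/def2-TZVP gives 28.5 kcal/mol.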